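Faced with `CC[C:3]1=[CH:9][C@H:5]([B:8](OC)OC)[CH:6]=[CH:2]1>>CC[C:3]1=[CH:2][C@@H:6]([B:8](OC)OC)[CH:5]=[CH:9]1`, the forecaster pictured a five-membered diene ring bearing a boron group. It reasoned that the boron would pass from C5 to the adjacent C6 and that the two double bonds would shift by one position. As drawn, from left to right, this step is a [1,5]-sigmatropic shift of a boryl group around a cyclopentadiene ring. The two sides of this step are mirror images of one molecule, which a drawing without stereo marks does not show: the step is degenerate.

The forecaster reasoned that a boron substituent would move with particular ease. It argued that the empty orbital on boron could interact with the diene π system in a bridged transition state. The migrating group would then be neither a bare cation nor a bare anion, and it would be held in a bridge of three centres sharing two electrons. The two methoxy groups should donate lone-pair density into that empty orbital, and that donation should blunt the Lewis acidity of boron. The forecaster judged that this weakened interaction would place the barrier above that of a dialkylboryl group. It expected the same barrier to stay below that of a carbon or silicon migration, and it guessed a single figure on these lines.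

The forecaster reasoned that the ethyl group on C3 stood one atom away from both C5 and C6. It concluded that the two ends of the step would be mirror-image equivalents of essentially identical energy. The transition state should therefore be symmetric, with boron bridging C5 and C6 through two equal bonds. Its position on the path was thought to be central by construction. Each partial bond should be stretched beyond a normal single carbon-boron bond, and the forecaster guessed one shared length for the pair.

The computed geometries come next, beginning with the bond that has to break. The path opens with B8-C5 measuring 1.60 Å at the reactant end of the path. The optimised structure at the saddle has B8-C5 measuring 1.81 Å at the transition state; the forecast of 1.95 Å for B8-C5 came out 0.14 Å too long, which counts as a hit. On the new bond, the path closes with B8-C6 measuring 1.60 Å at the product end of the path. Its partner in that same optimised saddle structure is B8-C6 measuring 1.80 Å at the transition state. The forecast of 1.95 Å for B8-C6 came out 0.15 Å too long, which counts as a hit. B8-C6 at the transition state, 1.80 Å, and B8-C5, 1.81 Å, are about the same.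

The drawn structures also fix the ring bonds. On the left the double bonds are C3-C9 and C6-C2, and on the right they are C2-C3 and C5-C9. To follow the electrons through this change, note that the charges are IAO charges and the bond orders are of Wiberg's kind, in the IAO basis, at B3LYP-D3(BJ)/def2-SVP. The two bonds at boron show B8-C6 with a bond order of 0.50 at the transition state and B8-C5 with a bond order of 0.49. Around the ring, the calculation has C5-C9 with a bond order of 1.31 and C6-C2 with a bond order of 1.31. The other pair of ring bonds shows C2-C3 with a bond order of 1.42 and C3-C9 with a bond order of 1.42. The boron atom carries 0.50 e on B8 at the reactant end of the path and 0.50 e on B8 at the transition state. The ring carbon that gives up boron carries -0.27 e on C5 at the reactant end of the path and -0.21 e on C5 at the transition state. The ring carbon that receives it carries -0.15 e on C6 at the reactant end of the path and -0.21 e on C6 at the transition state.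

How far have the two bonds at boron come? B8-C6 stands at 54% of its change in bond order, and B8-C5 stands at 47% of its change in bond order. On average the two forming and breaking bonds stand at 50% of their change in bond order, with a synchronicity of 0.93 at the transition state. The blind forecast that the transition state would be central holds: the saddle point is central.

For the energies, barriers are counted from the reactant at its lowest located minimum; unless something else is named they are given in electronic energy, in the gas phase, at ωB97M-V/def2-TZVP//B3LYP-D3(BJ)/def2-SVP. The path has a single stage. Between the two ends of the step the calculation has a 0.0 kcal/mol reaction energy in electronic energy between the separate, relaxed molecules of the two sides at ωB97M-V/def2-TZVP//B3LYP-D3(BJ)/def2-SVP in the gas phase. For the climb between them, the computed result is a barrier in electronic energy above the reactant at its lowest located minimum at ωB97M-V/def2-TZVP//B3LYP-D3(BJ)/def2-SVP in the gas phase that comes to 15.9 kcal/mol. The blind forecast of 13.0 kcal/mol for the barrier in electronic energy above the reactant at its lowest located minimum at ωB97M-V/def2-TZVP//B3LYP-D3(BJ)/def2-SVP in the gas phase came out 2.9 kcal/mol too low.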